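`CC(C)/[CH:9]=[S+:5]/[O-:1].C/[CH:8]=[CH:4]\C(F)(F)F`

Let us start with the ring in which the bonds change. The reacting atoms form a ring of five, C9, S5, O1, C4 and C8, and the transition state has the exo shape. Here is the reaction as drawn: `CC(C)/[CH:9]=[S+:5]/[O-:1].C/[CH:8]=[CH:4]\C(F)(F)F>>CC(C)[C@H:9]1[S:5][O:1][C@H:4](C(F)(F)F)[C@@H:8]1C`. As drawn, from left to right, this step is a 1,3-dipolar cycloaddition of a sulfine (a thiocarbonyl oxide) to an alkene.

Now we read the structures atom by atom. On the sulfine side, C9 carries the isopropyl group and one hydrogen, it is double-bonded to S5, and S5 holds O1. On the alkene side, C8 carries the methyl group, C4 carries the trifluoromethyl group, and the two share a double bond. In the drawn product, `CC(C)[C@H:9]1[S:5][O:1][C@H:4](C(F)(F)F)[C@@H:8]1C`, C9 is joined to C8 and O1 is joined to C4, and a ring closes that holds sulfur and oxygen next to each other. Each of its three carbons carries one hydrogen and one group. Two bonds form, C9-C8 and O1-C4. C9-S5 drops to a single bond, and C8-C4 drops to a single bond.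

What stays open for us at the board? Where on the path does the transition state lie, how high does it stand, and do C9-C8 and O1-C4 change together or one after the other? We keep those three questions up here and walk the path from the reactant end.

We need two conventions for the walk. The one for energies: unless something else is named, an energy here is an electronic energy at B3LYP-D3(BJ)/def2-SVP in the gas phase, and a barrier is counted from the complex of the two partners. The one for the bonds: the charges are IAO charges and the bond orders are of Wiberg's kind, in the IAO basis.

Where does the transition state lie? The transition state comes at 47% of the stretch of the path in which the bonds change. Judged by how far the bond changes have come, the transition state is early. Turning to C9-C8 and O1-C4, at 47% of the stretch of the path in which the bonds change the electronic energy at B3LYP-D3(BJ)/def2-SVP in the gas phase is 16.3 kcal/mol above the complex of the two partners, with C9-C8 at 2.19 Å (bond order 0.40), O1-C4 at 2.14 Å (0.33).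

How high is that climb? The calculation has a barrier in electronic energy above the complex of the two partners at B3LYP-D3(BJ)/def2-SVP in the gas phase that comes to 16.3 kcal/mol. Right beside it stands a barrier in electronic energy above the complex of the two partners at ωB97M-V/def2-TZVP//B3LYP-D3(BJ)/def2-SVP in the gas phase that comes to 25.0 kcal/mol.

Do C9-C8 and O1-C4 change together or one after the other? C9-C8 reaches half of its change at 53% of the stretch of the path in which the bonds change, and O1-C4 reaches half of its change at 59% of that stretch. Along the path the bonds change in one stage.

Then we return to C9-C8 and O1-C4, and at 96% of the stretch of the path in which the bonds change the electronic energy at B3LYP-D3(BJ)/def2-SVP in the gas phase is 21.0 kcal/mol below the complex of the two partners, with C9-C8 at 1.65 Å (bond order 0.94), O1-C4 at 1.60 Å (0.89). At 96% of that stretch the path is not yet at its end: the energy there lies 16.6 kcal/mol above the minimum at the product end of the path. The step has a reaction energy in electronic energy between the minima at the two ends of the path at B3LYP-D3(BJ)/def2-SVP in the gas phase that comes to -37.6 kcal/mol. The def2-SVP basis is too small for the bonds of oxidised sulfur. B3LYP-D3(BJ)/def2-SVP puts this step's reaction energy too low: on the same geometries ωB97M-V/def2-TZVP gives -31.1 kcal/mol.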